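What could the forecaster see, and what not? It had the drawn structures, the list of bonds that change, the method and the medium. It had no energy, no length and no bond order. The reaction as drawn is `[H]/[O+]=C(/[C-:8]=[O+]\[H])[N:6]([NH-:5])[CH2:2]C>>[H]/[N:5]=[N:6]/C(O)=[C:8](/O)[CH2:2]C`.

What do the drawings alone settle? In the reactant `[H]/[O+]=C(/[C-:8]=[O+]\[H])[N:6]([NH-:5])[CH2:2]C` the ethyl group hangs on N6 through its methylene carbon C2, and N6 also bears the anionic nitrogen N5. C8 carries a formal negative charge. In the product `[H]/[N:5]=[N:6]/C(O)=[C:8](/O)[CH2:2]C` the ethyl group sits on C8. C2-N6 breaks and C2-C8 forms. Both oxygens, drawn positive in the reactant, are plain hydroxyl groups in the product, and no formal charge is left.

How did the forecast run from there? The forecaster reasoned that the lone pair on N5 pushes toward N6, that C2-N6 gives as a result, and that C2 is handed to C8 in a bridged arrangement. The forecaster thought that a charge-separated reactant going to a neutral product should release much energy, which should pull the barrier down. The forecaster argued that a primary alkyl group should be a poor migrating group, so it expected a barrier that is not small. The forecaster pictured C2 about equally distant from its two partners, with the breaking bond expected to be stretched beyond a single bond and the forming bond expected to be still long. The forecaster judged both changes to be about equally advanced, and it concluded that the transition state would be central.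

What has to be known about the saddle point before any energy? The geometry has C2-C8 at 2.42 Å and C2-N6 at 2.13 Å at the transition state. The reacting atoms form a ring of four atoms there. Lengths alone do not say how much bonding is left, and a definition is needed: the bond orders are of Wiberg's kind, in the IAO basis and the charges are IAO charges, at B3LYP-D3(BJ)/def2-SVP on the data set's geometries. The calculation gives a C2-C8 bond order of 0.35 at the transition state and a C2-N6 bond order of 0.36. For the nitrogen-nitrogen link it gives an N6-N5 bond order of 1.57. On how far each has come: C2-C8 stands at 33% of its change in bond order, and C2-N6 stands at 62% of its change in bond order. The breaking bond is thus ahead of the forming one, against the forecaster's guess that the two would be about equally advanced. For the pair, on average the two forming and breaking bonds stand at 48% of their change in bond order.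

How high is the saddle point, and by what convention? Here what follows is electronic energy at B3LYP-D3/TZVP in the gas phase wherever nothing else is named, with each barrier counted from the reactant as the data set optimised it on its own. The energies are the RGD1 data set's own, at B3LYP-D3/TZVP; the set assigned the saddle point to this reaction with a trained classifier and reports no path followed from it at a DFT level; bond orders and charges are ours, at B3LYP-D3(BJ)/def2-SVP on the data set's geometries. The calculation gives a barrier of 41.0 kcal/mol in electronic energy at B3LYP-D3/TZVP in the gas phase (above the reactant as the data set optimised it on its own). Between the two sides it gives a reaction energy of -44.5 kcal/mol in electronic energy at B3LYP-D3/TZVP in the gas phase (between the molecules of the two sides, each as the data set optimised it on its own). For the way back it gives a reverse barrier of 85.5 kcal/mol in electronic energy at B3LYP-D3/TZVP in the gas phase (above the product as the data set optimised it on its own).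

Now the guesses, one at a time. On the height: the blind forecast of 30.0 kcal/mol for the barrier in electronic energy at B3LYP-D3/TZVP in the gas phase (above the reactant as the data set optimised it on its own) came out 11.0 kcal/mol too low. On the forming bond: the blind forecast of 2.10 Å for C2-C8 at the transition state came out 0.32 Å too short. On the breaking bond: the forecast of 1.90 Å for C2-N6 came out 0.23 Å too short. On the place of the saddle point: the blind forecast that the transition state would be central holds: the transition state is central.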